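The forecaster had the two drawn molecules, the list of bonds that change, the level and the medium to go on, and no number from the calculation. As a chemist I start from the same drawing: `C[C:4]1([CH3:5])C[CH2:9]1.N/[N:3]=[CH:8]\N>>C[C:4](C[CH2:9][CH:8](N)[NH:3]N)=[CH2:5]`. Here partner A is `C[C:4]1([CH3:5])C[CH2:9]1`, which bears C4, C5, H5 and C9, and partner B is `N/[CH:8]=[N:3]\N`, which bears N3 and C8. Partner A is a three-membered ring: C4 carries two methyl groups, one of them C5, and C9 is a ring methylene. Partner B has a carbon-nitrogen double bond, C8-N3, with an amino group on each of its two atoms. Reading the two sides against each other, C9-C8 and H5-N3 form, C4-C9 and C5-H5 break, C4-C5 rises to a double bond and C8-N3 drops to a single bond. The reacting atoms make a ring of six atoms at the transition state.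

From these structures the forecaster expected a demanding step. It reasoned that the two amino groups would donate into the double bond and leave C8 a poor target for attack. It reasoned that the electrons for the new bond would have to come from a saturated ring bond, which would be less available than a double bond. It thought the methyl groups on C4 would help a little, since that carbon should tolerate some positive character as the ring bond stretched. The forecaster concluded that the barrier would lie above that of an ordinary ene reaction.

On the geometry, the ring bond should have to stretch a good deal before C9 could bond, and C9-C8 should therefore be only partly formed at the transition state. The hydrogen transfer should be substantial by that point. The forecaster reasoned that bond breaking and bond forming would both be roughly half done, and that the reaction would be only moderately exothermic. The forecaster concluded that the transition state would be central.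

Now to the calculation, and first its yardstick: unless something else is named, an energy here is an electronic energy at ωB97M-V/def2-TZVP on geometries from B3LYP-D3(BJ)/def2-SVP in the gas phase, and a barrier is counted from the complex of the two partners. Bending partner A into shape costs an electronic distortion energy of partner A of 83.8 kcal/mol at B3LYP-D3(BJ)/def2-SVP in the gas phase. Partner B comes in at an electronic distortion energy of partner B of 9.6 kcal/mol at B3LYP-D3(BJ)/def2-SVP in the gas phase. Against these stands an electronic interaction energy of -31.3 kcal/mol between the two distorted partners at the transition state at B3LYP-D3(BJ)/def2-SVP in the gas phase. One figure for the climb is a barrier of 62.2 kcal/mol in electronic energy above the separated molecules at B3LYP-D3(BJ)/def2-SVP in the gas phase. The main figure is a barrier of 76.6 kcal/mol in electronic energy above the complex of the two partners at ωB97M-V/def2-TZVP//B3LYP-D3(BJ)/def2-SVP in the gas phase. The blind forecast of 48.0 kcal/mol for the barrier in electronic energy above the complex of the two partners at ωB97M-V/def2-TZVP//B3LYP-D3(BJ)/def2-SVP in the gas phase lies 28.6 kcal/mol under the calculated value. The calculation also gives a reaction energy in electronic energy between the minima at the two ends of the path at ωB97M-V/def2-TZVP//B3LYP-D3(BJ)/def2-SVP in the gas phase that comes to -1.3 kcal/mol.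

Next, the geometry. For the new carbon-carbon bond the path has a C9-C8 distance of 1.56 Å at the product end of the path and a C9-C8 distance of 2.46 Å at the transition state. The forecast of 2.15 Å for C9-C8 is 0.31 Å shorter than the calculated value. For the new bond from hydrogen to nitrogen it has an H5-N3 distance of 1.02 Å at the product end of the path and an H5-N3 distance of 1.15 Å at the transition state. The forecast of 1.35 Å for H5-N3 is 0.20 Å longer than the calculated value. The ring bond starts from a C4-C9 distance of 1.51 Å at the reactant end of the path and reaches a C4-C9 distance of 2.02 Å at the transition state. The bond from carbon to the moving hydrogen starts from a C5-H5 distance of 1.10 Å at the reactant end of the path and reaches a C5-H5 distance of 1.59 Å at the transition state.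

Lengths tell only part of how far each bond has come; the bond orders are of Wiberg's kind, in the IAO basis and the charges are IAO charges, at B3LYP-D3(BJ)/def2-SVP. The optimised structure has a C9-C8 bond order of 0.29 at the transition state and an H5-N3 bond order of 0.62. The two bonds that break stand at a C4-C9 bond order of 0.44 and a C5-H5 bond order of 0.27. The remaining two show a C4-C5 bond order of 1.38 and a C8-N3 bond order of 1.32. C9-C8 has covered 30% of the way to its product bond order, while H5-N3 has covered 67% of the way to its product bond order. C4-C9 has covered 54% of the way to its product bond order, and C5-H5 has covered 71% of the way to its product bond order. Along the path H5-N3 changes before C9-C8, and along the path the bonds change in one stage. On average the four forming and breaking bonds stand at 56% of their change in bond order at the transition state. The blind forecast that the transition state would be central holds: this is a central transition state.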